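The ketene `[O:8]=[C:1]=[CH:9][C:4](=[O:3])Oc1ccccc1` carries a phenoxycarbonyl group on C9: that carbon holds one hydrogen, is doubly bonded to C1 and singly bonded to C4, and C4 bears the phenoxy oxygen and the carbonyl oxygen O3. C1 stands between C9 and O8 and carries no further substituent. The second reactant, `[O:7]=[CH:5]c1cccs1`, is an aldehyde: C5 holds one hydrogen, a double bond to O7 and a thiophene ring, attached through the ring carbon next to sulfur. The reaction as drawn is `c1ccc(O[C:4]([CH:9]=[C:1]=[O:8])=[O:3])cc1.c1csc([CH:5]=[O:7])c1>>c1ccc(O[C:4]2=[CH:9][C:1](=[O:8])[O:7][C@@H:5](c3cccs3)[O:3]2)cc1`. Every atom of the two reactants reappears in the product, and the hydrogens on C9 and C5 stay where they are, so no hydrogen moves. The phenyl ring and the thiophene ring are drawn alike on both sides. The product holds one new six-membered ring. Walking round it from the carbon that bears the phenoxy oxygen gives C4, C9, C1, O7, C5 and O3. Two bonds close this ring: C1-O7 forms, joining the aldehyde oxygen to the ketene carbon that stood between C9 and O8, and O3-C5 forms, joining the ester carbonyl oxygen to the aldehyde carbon. The two aldehyde atoms C5 and O7 thereby become a link between O3 and C1. In the product C1 is a carbonyl carbon with O8 as its carbonyl oxygen, and it also bears O7. C4 is now doubly bonded to C9 and bears two singly bonded oxygens, O3 and the phenoxy oxygen. C5 holds four different groups, namely the hydrogen, the thiophene ring, O3 and O7, and the product is drawn as one of its two mirror forms. How high is the saddle point that separates the complex of the two reactants from this product?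

Energies are electronic, at B3LYP-D3(BJ)/def2-SVP; the barrier is counted from the complex of the two partners; each number in a solvent rests on single points at the gas-phase geometries and is set against the gas phase; 0.5 kcal/mol or less counts as about the same. For this step the calculation finds a barrier of 10.7 kcal/mol in the gas phase. In acetonitrile the conductor-like model lowers the barrier by 2.0 kcal/mol and SMD lowers it by 2.2 kcal/mol. In toluene the conductor-like model lowers the barrier by 1.1 kcal/mol and SMD lowers it by 1.4 kcal/mol. In the conductor-like model the barrier comes out 0.9 kcal/mol lower in acetonitrile than in toluene. By charge is meant the IAO charge. The labelled atoms are the ketene atoms C1, C9 and O8, the ester atoms C4 and O3, and the aldehyde atoms C5 and O7; at them O3-C5 and C1-O7 form, C4-C9 rises to a double bond, and O3-C4, C9-C1 and C5-O7 each drop to a single bond. The labelled atoms bear about as much charge, whatever its sign, at the transition state as at the reactant end of the path. Take 100 steps computed alike whose labelled atoms bear about as much charge, signs aside, at the transition state: acetonitrile in the conductor-like model lowers the barrier in 46 of them, leaves it about the same in 36 and raises it in 18; this step is among the 46 with the lower barrier; in SMD acetonitrile lowers this step's barrier.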